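The question is which numbers can stand as "the barrier" of the step `c1cc(ccc1NC(c1nc(N(Cc2ccc(F)cc2)C)c[n:6]c1)=O)F.[CH3:5][Cl:7]>>CN(Cc1ccc(cc1)F)c1nc(c[n+:6]([CH3:5])c1)C(=O)Nc1ccc(F)cc1.[Cl-:7]`.

The substrate has a six-membered ring with two ring nitrogens. N6 is one of them, and both ring carbons bonded to it carry hydrogen. On the next ring carbons stand a tertiary amino group, with a methyl and a fluorobenzyl group on its nitrogen, and an amide group, whose nitrogen bears a fluorophenyl ring. C5 of the chloromethane carries three hydrogens and Cl7. N6-C5 forms and C5-Cl7 breaks; the product has a formal positive charge on N6, beside chloride. The drawing shows a displacement of halide from an alkyl halide by a pyridine-type nitrogen.

How high is the saddle point? What becomes of that figure when the kind of energy changes? And what becomes of it when the zero of the count changes?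

For the numbers below, the zero is the separated molecules, in gas-phase electronic energy, where nothing else is named. The neural network potential OrbMol v2 provided both geometries and energies. This step has a barrier of 34.5 kcal/mol in electronic energy above the isolated molecules. One initial conformer stands behind the barrier.

Next comes the kind of energy. Treating low modes after Grimme places each vibration's entropy between that of a harmonic oscillator and that of a free rotor, closer to the rotor the softer the vibration, while zero-point energy and enthalpy stay harmonic. With that treatment the step has a barrier of 46.3 kcal/mol in free energy (low modes after Grimme, at 298 K and 1 atm) above the isolated molecules. The barrier counted from the separated molecules grows by 11.8 kcal/mol when free energy replaces electronic energy.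

From where is the barrier counted? The count has a second zero, the minimum that the substrate and the chloromethane form with each other. The step then has a barrier of 38.8 kcal/mol in electronic energy above the two partners' complex. From the complex of both partners the electronic barrier is 4.3 kcal/mol higher than from the separated molecules. The matching free-energy figure is a barrier of 40.8 kcal/mol in free energy above the complex of the two partners. The potential was fitted to ωB97M-V in def2-TZVPD.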